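Let us begin with what the forecaster could see, and what it could not. It had the structures, the bonds that change, the level and the medium, and it was given no number from the calculation. You stand in the same place now, with this step in front of you: `C/C(C1OCCO1)=[C:1]1\[CH2:6][C:8](=O)[O:4]1>>CC(C1OCCO1)=[C:1]=[CH2:6].O=[C:8]=[O:4]`. As drawn, from left to right, this step is a loss of carbon dioxide from a 4-alkylidene beta-lactone to an allene.

What can you read off the drawing? The reactant holds a four-membered ring made of C1, C6, C8 and O4. C8 carries the carbonyl oxygen. C1 has a double bond leading out of the ring to a carbon that bears a methyl group and a cyclic acetal group. Which bonds have to change? C6-C8 and O4-C1 break. C6-C1 rises to a double bond, and C8-O4 rises to a double bond in carbon dioxide.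

How high should the barrier be? In the forecaster's view the double bond at C1 should help a little. The forecaster reasoned that the allene would be a high-energy product. It thought that the acetal group would be only weakly donating. The forecaster judged these points and named one figure for the barrier.

What about the two breaking bonds at the transition state? The forecaster expected O4-C1 to be stretched beyond bonding. It expected C6-C8 to break more slowly but still substantially. The forecaster reasoned that carbon-carbon bonds were longer to start with. And where on the path should the transition state lie? The forecaster judged that the allene and the carbon dioxide would both be only partly formed there. It concluded that the transition state would be central.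

Now turn to the calculation. What follows is free energy (harmonic, 1 M) at ωB97M-V/def2-TZVP on geometries from B3LYP-D3(BJ)/def2-SVP in the gas phase wherever nothing else is named, with each barrier counted from the reactant at its lowest located minimum. How high is the climb, then? The calculation gives a 50.5 kcal/mol barrier in free energy (harmonic, 1 M) above the reactant at its lowest located minimum at ωB97M-V/def2-TZVP//B3LYP-D3(BJ)/def2-SVP in the gas phase. The blind forecast of 38.0 kcal/mol for the barrier in free energy (harmonic, 1 M) above the reactant at its lowest located minimum at ωB97M-V/def2-TZVP//B3LYP-D3(BJ)/def2-SVP in the gas phase was 12.5 kcal/mol too low. For the step as a whole, the balance comes to a -10.0 kcal/mol reaction energy in free energy (harmonic, 1 M) between the separate, relaxed molecules of the two sides at ωB97M-V/def2-TZVP//B3LYP-D3(BJ)/def2-SVP in the gas phase.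

Next, the geometry. Take the carbon-carbon bond of the ring: you start from a C6-C8 distance of 1.53 Å at the reactant end of the path and arrive at a C6-C8 distance of 1.73 Å at the transition state. The forecast of 2.20 Å for C6-C8 was 0.47 Å too long. And the carbon-oxygen bond that breaks? Its distances run from an O4-C1 distance of 1.41 Å at the reactant end of the path to an O4-C1 distance of 2.23 Å at the transition state. The forecast of 2.05 Å for O4-C1 was 0.18 Å too short.

Distances are one measure, and bonding is another. How far have the bonds come? Bond orders are Wiberg bond orders in the IAO basis and charges are IAO charges, at B3LYP-D3(BJ)/def2-SVP. The two breaking bonds stand at a bond order of 0.61 for C6-C8 at the transition state and a bond order of 0.17 for O4-C1. The other two bonds of the ring have a bond order of 1.28 for C6-C1 and a bond order of 1.46 for C8-O4. Set against the two ends of the path, C6-C8 has made 35% of its change in bond order, and O4-C1 has made 82% of its change in bond order. O4-C1 is further along than C6-C8 at the transition state. Along the path the bonds change in one stage. The saddle point has a single imaginary frequency of 706i cm-1, and of the stretching of the two breaking bonds in the imaginary mode, C6-C8 makes up 61%. Averaged over both, what do you get? The two breaking bonds have made 59% of their change in bond order on average at the transition state. That leaves the position of the saddle point on the path. The blind forecast that the transition state would be central holds: the transition state is central.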